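Which bonds must be made and broken in `C[C:4](=O)[O:6]/[CH:8]=[CH:2]\[CH:9]=[N:3]\c1cc(F)cc(F)c1>>C[C:4](=O)[N:3](c1cc(F)cc(F)c1)/[CH:9]=[CH:2]\[CH:8]=[O:6]`, and what does the calculation give for its two sides?

N3-C4 must be made and O6-C4 must be broken. The step drawn here, read from left to right, is a 1,5-shift of an acyl group from oxygen to nitrogen.

The reactant `C[C:4](=O)[O:6]/[CH:8]=[CH:2]\[CH:9]=[N:3]\c1cc(F)cc(F)c1` is an enol ester: O6 carries the acetyl group through C4 and is also bonded to C8, one end of the cis C2-C8 double bond. The other alkene carbon, C2, is bonded to C9, the carbon of an imine whose nitrogen is N3. N3 bears a phenyl ring with two fluorine atoms, both meta to N3, and across N3-C9 that ring stands trans to C2. The product `C[C:4](=O)[N:3](/[CH:9]=[CH:2]\[CH:8]=[O:6])c1cc(F)cc(F)c1` is an enamide and an aldehyde in one molecule: N3 holds the acetyl group and the aryl ring and is bonded to C9, one end of a cis C9-C2 double bond, while C8 is the aldehyde carbon with O6 as its carbonyl oxygen. C4 is the carbon that changes partner: it carries a methyl group and its own carbonyl oxygen on both sides, and the new bond to N3 takes the place of the lost bond to O6. The chain between N3 and O6 changes too: N3-C9 drops to a single bond, C9-C2 rises to a double bond, C2-C8 drops to a single bond, and C8-O6 rises to a double bond. Each side is one molecule, and the two are isomers.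

Throughout this class one molecule becomes another; the two reaction energies told here are taken between the reactant and the product, each at its lowest located minimum, as the product side's energy less the reactant side's; energies, geometries and harmonic frequencies alike come from B3LYP-D3(BJ)/def2-SVP, gas phase. A correction of +0.3 kcal/mol leads from this step's reaction energy of -3.5 kcal/mol in electronic energy to -3.2 kcal/mol with zero-point energy. Zero-point energy is what vibrations hold even at absolute zero; no molecule is gained or lost here, so the correction reflects stiffer or softer vibrations, not more or fewer of them. For the 14,077 computed steps of whatever class in which one molecule becomes another, the largest with 26 non-hydrogen atoms, 0.0 kcal/mol is the median correction, and from -0.9 kcal/mol to +1.8 kcal/mol lie four in five; for a step whose class is not counted, that gives: the electronic reaction energy as it stands, margin 1.8 kcal/mol. Counting this class alone, 156 steps give a median correction of +0.8 kcal/mol, four in five between +0.3 kcal/mol and +1.3 kcal/mol; the step told here stands at the lower end of that range. With the class known, add 0.8 kcal/mol to a further step's electronic reaction energy to get the one with zero-point energy, with a margin of 0.5 kcal/mol, that range's farthest reach from its median; it is the correction's spread that the margin measures: how accurate the reaction energy is at this level is another matter. On this step the coarser rule adds nothing: -3.5 kcal/mol against -3.2 kcal/mol computed, 0.3 kcal/mol apart, inside the coarser rule's margin of 1.8 kcal/mol. By the class's median, -3.5 kcal/mol plus 0.8 kcal/mol, the estimate for this step is -2.7 kcal/mol: a gap of 0.5 kcal/mol to the computed -3.2 kcal/mol, inside the class's margin of 0.5 kcal/mol; on this step the rule by the count of molecules is the closer of the two.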